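The forecaster reasoned on seeing `[CH:3]#[N+:5][CH2-:9].CCO[C:2]#[CH:1]>>CCO[C:2]1=[CH:1][CH2:9][N:5]=[CH:3]1` that one molecule would supply three ring atoms and the other two. The step drawn here, read from left to right, is a 1,3-dipolar cycloaddition of a nitrile ylide to an alkyne. Partner A is `[CH:3]#[N+:5][CH2-:9]`, which bears C3, N5 and C9, and partner B is `[CH:1]#[C:2]OCC`, which bears C1 and C2.

Reading the drawing: in partner A the chain runs C3, N5, C9. C3 is the triple-bonded end, N5 carries the positive charge and C9 carries the negative charge. In partner B, C2 bears the ethoxy group and C1 is the terminal carbon with its hydrogen. Two bonds form, C3-C2 and C9-C1, and they close a five-membered ring. C2-C1 drops to a double bond. In the drawn product C2 keeps the ethoxy group, and C3 is double-bonded to N5.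

The forecaster reasoned that both molecules would be electron-rich. It thought partner A would donate mainly from C9, which is probably mistaken, as the more nucleophilic end of this nitrile ylide is usually taken to be the nitrile carbon, C3. It also reasoned that the ethoxy group would push density into the triple bond and leave C1 the more nucleophilic alkyne carbon, and that C2 would be the more electrophilic one. The forecaster concluded that donation from C9 into C1 would be weakened. It expected the step to rely in part on carbene-like character at C3 engaging C2. The forecaster argued that the entropy lost on ordering the two molecules would add to the enthalpic barrier.

The forecaster judged the dipole very reactive and the step strongly exergonic. It inferred that the transition state should be early, with both forming bonds still long. From its premise about C9, the forecaster reasoned that the carbanion end would drive C9-C1 and make it the shorter forming bond. It thought C3-C2 would stay longer because the ethoxy carbon would be slower to engage.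

Now to what the calculation says. Unless something else is named, barriers are counted from the complex of the two partners and given in free energy (harmonic, 1 M), in the gas phase, at B3LYP-D3(BJ)/def2-TZVP//B3LYP-D3(BJ)/def2-SVP. The transition state has a single imaginary frequency of 379i cm-1. One figure for the climb is a barrier that comes to 6.8 kcal/mol above the separated molecules, in electronic energy at B3LYP-D3(BJ)/def2-SVP in the gas phase. The second figure for the climb is a barrier that comes to 14.5 kcal/mol above the complex of the two partners, in free energy (harmonic, 1 M) at B3LYP-D3(BJ)/def2-TZVP//B3LYP-D3(BJ)/def2-SVP in the gas phase. The blind forecast of 14.0 kcal/mol for the barrier in free energy (harmonic, 1 M) above the complex of the two partners at B3LYP-D3(BJ)/def2-TZVP//B3LYP-D3(BJ)/def2-SVP in the gas phase proved 0.5 kcal/mol too low, which counts as a hit. Over the full path the step comes with a -81.0 kcal/mol reaction energy between the minima at the two ends of the path, in free energy (harmonic, 1 M) at B3LYP-D3(BJ)/def2-TZVP//B3LYP-D3(BJ)/def2-SVP in the gas phase.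

Orbitals next. Partner A has the HOMO of partner A at -5.8 eV at B3LYP-D3(BJ)/def2-SVP and the LUMO of partner A at -0.5 eV at B3LYP-D3(BJ)/def2-SVP. Partner B has the HOMO of partner B at -6.5 eV at B3LYP-D3(BJ)/def2-SVP and the LUMO of partner B at 1.3 eV at B3LYP-D3(BJ)/def2-SVP. Across the pair, the gap from the HOMO of partner A to the LUMO of partner B at B3LYP-D3(BJ)/def2-SVP, 7.1 eV, is larger than the gap from the HOMO of partner B to the LUMO of partner A at B3LYP-D3(BJ)/def2-SVP, 6.1 eV.

Getting the two molecules into their saddle-point shapes has a price: the electronic distortion energy of partner A at B3LYP-D3(BJ)/def2-SVP in the gas phase, 8.4 kcal/mol, and that of partner B, 7.4 kcal/mol, are about the same. Against that price stands an electronic interaction energy of -8.9 kcal/mol between the two distorted partners at the transition state at B3LYP-D3(BJ)/def2-SVP in the gas phase.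

Then the geometry. At the bond to the ethoxy carbon, the optimised structure has a C3-C2 distance of 2.33 Å at the transition state. The forecast of 2.55 Å for C3-C2 proved 0.22 Å too long. The bond to the terminal alkyne carbon shows a C9-C1 distance of 2.65 Å. The forecast of 2.25 Å for C9-C1 proved 0.40 Å too short. For scale, the product ring carries a C3-C2 distance of 1.48 Å at the product end of the path and a C9-C1 distance of 1.50 Å.

On the motion itself, of the stretching of the two forming bonds in the imaginary mode, C3-C2 makes up 63%.

Last question: how far have the bonds come? Bond orders are Wiberg bond orders in the IAO basis and charges are IAO charges, at B3LYP-D3(BJ)/def2-SVP. The two new bonds carry a bond order of 0.22 for C3-C2 at the transition state and a bond order of 0.17 for C9-C1. The two other bonds on the list carry a bond order of 2.55 for C2-C1 and a bond order of 1.51 for N5-C9. C3-C2 stands at 20% of its change in bond order, and C9-C1 stands at 17% of its change in bond order. At the transition state, C3-C2 and C9-C1 are about equally far along. The two forming bonds have made 19% of their change in bond order on average at the transition state. Along the path the bonds change in one stage. The blind forecast that the transition state would be early holds: the saddle point is early. For steps of this kind the more reliable ωB97M-V/def2-TZVP puts the reaction energy about 10 kcal/mol lower than B3LYP-D3(BJ)/def2-TZVP does, which would make it about -91 kcal/mol in free energy for this step.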